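On seeing `[H]/[N:3]=[C:6](\C)[CH2:9][C:1](C)(O)[OH:2]`, the forecaster thought of a fragmentation that runs around a ring in a single motion. The drawn structures allow that much to be read off directly. C1 carries a methyl group and two hydroxyl groups, and one of these hydroxyl groups is O2 with its hydrogen H2. C1 is joined to the methylene carbon C9, C9 to C6, and C6 is doubly bonded to N3. Counting H2, O2, C1, C9, C6 and N3 gives six atoms. On the way to `C[C:1](=[O:2])O` and `[CH2:9]=[C:6](C)[NH2:3]`, N3-H2 forms, O2-H2 breaks and C1-C9 breaks.

What would somebody without a computer make of the saddle point? The forecaster reasoned that cyclic fragmentations of this kind should be fairly even in the way their bonds change. It expected C1-C9 to be stretched substantially but still unbroken. It expected O2-H2 to be lengthened only so far that the proton would stand roughly midway between oxygen and nitrogen. The forecaster reasoned that the energies of the two sides should be nearly balanced, so that the transition state would sit centrally along the path. On the height of the barrier, the forecaster argued that the second hydroxyl group on C1 could support the developing carbonyl group. It thought that N3 should accept the proton readily. It guessed a moderate barrier for a fragmentation of this type.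

What has to be known to test this? The geometry comes before anything else. At the start the calculation gives an O2-H2 distance of 0.99 Å at the reactant end of the path and a C1-C9 distance of 1.55 Å. For the saddle point the calculation gives 1.09 Å for N3-H2 and 1.55 Å for O2-H2 and 1.87 Å for C1-C9 at the transition state. For reference, the finished amine has an N3-H2 distance of 1.02 Å at the product end of the path.

Distances alone do not tell how much bonding remains, and a second measure is needed; by bond order is meant the Wiberg bond order in the IAO basis, by charge the IAO charge, at B3LYP-D3(BJ)/def2-SVP. By this measure the calculation finds N3-H2 with a bond order of 0.70 at the transition state and O2-H2 with a bond order of 0.19. How does the carbon-carbon bond compare? Here the bond order of C1-C9 at the transition state, 0.56, is larger than that of O2-H2, 0.19. How much of each change has been made at the saddle point? For the proton, N3-H2 has covered 78% of the way to its product bond order at the transition state, and O2-H2 has covered 79% of the way to its product bond order. For the carbon skeleton, C1-C9 has covered 41% of the way to its product bond order. The bonds thus change less evenly than the forecaster expected. Over the whole ring, on average the three forming and breaking bonds stand at 66% of their change in bond order. Does the unequal progress mean a halt along the way? According to the calculation, along the path the bonds change in one stage, and along the path C1-C9 lags behind O2-H2.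

How high is the climb? A convention has to be fixed for that question: what follows is electronic energy at M06-2X/def2-TZVP on geometries from B3LYP-D3(BJ)/def2-SVP in the gas phase wherever nothing else is named, with each barrier counted from the minimum at the reactant end of the path. The calculation then gives a barrier of 27.1 kcal/mol in electronic energy above the minimum at the reactant end of the path at M06-2X/def2-TZVP//B3LYP-D3(BJ)/def2-SVP in the gas phase. For the balance between the two sides it gives a reaction energy of -5.1 kcal/mol in electronic energy between the minima at the two ends of the path at M06-2X/def2-TZVP//B3LYP-D3(BJ)/def2-SVP in the gas phase.

Now each guess can be held against its number. On the proton's old bond: the blind forecast of 1.22 Å for O2-H2 at the transition state came out 0.33 Å too short. On the carbon-carbon bond: the forecast of 2.10 Å for C1-C9 came out 0.23 Å too long. On the place of the saddle point along the path: the blind forecast that the transition state would be central does not hold: the saddle point is late. On the energy: the blind forecast of 31.0 kcal/mol for the barrier in electronic energy above the minimum at the reactant end of the path at M06-2X/def2-TZVP//B3LYP-D3(BJ)/def2-SVP in the gas phase came out 3.9 kcal/mol too high.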